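`C/[N:6]=[N+:3](\C)[N-:8]c1ccc(F)cc1.[CH:2]#[CH:1]>>C[N:6]1[N:3](C)[N:8](c2ccc(F)cc2)[CH:1]=[CH:2]1`

`CCOC(=O)[N-:8]/[N+:3](C)=[N:6]/C.[CH:2]#[CH:1]>>CCOC(=O)[N:8]1[N:3](C)[N:6](C)[CH:2]=[CH:1]1`

As drawn, from left to right, either reaction is a 1,3-dipolar cycloaddition of an azimine to an alkyne.

Notes to self on this pair. What stays the same in both reactions: the alkyne, with C1 and C2 each carrying one hydrogen, and the three-nitrogen chain of the azimine, with N3 in the middle between N6 and N8. There is a methyl on N6 and a methyl on N3. N3 carries the formal plus charge and N8 the formal minus charge, and N6-N3 is drawn as a double bond. In the 4-fluorophenyl member and the ethoxycarbonyl member alike, two bonds form: N6-C2 and N8-C1. No bond breaks as drawn. N6-N3 drops to a single bond, and C2-C1 goes from a triple bond to a double bond.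

The one group that is changed sits on N8. In the 4-fluorophenyl member, N8 is bonded to a benzene ring with fluorine para to the nitrogen. In the ethoxycarbonyl member, N8 is bonded to the carbonyl carbon of an ethyl ester. Either way, the group sits directly on an atom that gains a bond.

Each product is a neutral five-membered ring of three nitrogens and two carbons, running N6, N3, N8, C1, C2 and back to N6. The two products keep both methyls and differ in the group on N8.

Every barrier below is an electronic energy in the gas phase; two barriers that lie 1.0 kcal/mol or less apart count as too close to call; the two barriers have the same kind of zero: the separated molecules; no structure is optimised anew for either level: the geometries are those of B3LYP-D3(BJ)/def2-SVP.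

At B3LYP-D3(BJ)/def2-SVP the barrier is 13.2 kcal/mol for the 4-fluorophenyl member and 6.3 kcal/mol for the ethoxycarbonyl member; the ethoxycarbonyl member's is the lower by 6.9 kcal/mol.

At B3LYP-D3(BJ)/def2-TZVP, the 4-fluorophenyl member has a barrier of 16.7 kcal/mol and the ethoxycarbonyl member one of 11.1 kcal/mol: the two lie 5.6 kcal/mol apart, and the ethoxycarbonyl member has the lower barrier.

The barriers move by +3.5 kcal/mol for the 4-fluorophenyl member and by +4.8 kcal/mol for the ethoxycarbonyl member between B3LYP-D3(BJ)/def2-SVP and B3LYP-D3(BJ)/def2-TZVP; the gap, the ethoxycarbonyl member's barrier less the 4-fluorophenyl member's, goes from -6.9 kcal/mol to -5.6 kcal/mol: a move of 1.3 kcal/mol.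

Among 532 counted pairs that 359 reactions of the class form, the median size of a barrier's move is 5.1 kcal/mol, that of a gap's move 0.6 kcal/mol; 1.4 kcal/mol or less is the move of eight gaps in ten; where the gap is called at B3LYP-D3(BJ)/def2-SVP, in 355 pairs, the order holds at B3LYP-D3(BJ)/def2-TZVP in 311, turns in none and is too close to call in 44; the count takes in this pair too.

Turning to a further pair of the class, the estimate of the gap at B3LYP-D3(BJ)/def2-TZVP is the gap at B3LYP-D3(BJ)/def2-SVP, to within 1.4 kcal/mol in eight cases of ten; a single barrier is another matter: its median move, 5.1 kcal/mol, is at least twice the gap's, 0.6 kcal/mol; none of these numbers says how accurate either level is.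

Worked on this pair: a move of 1.3 kcal/mol, within the allowance of 1.4 kcal/mol; and the order stands: the lower barrier is the ethoxycarbonyl member's at B3LYP-D3(BJ)/def2-SVP and at B3LYP-D3(BJ)/def2-TZVP.

How often such an estimate holds was counted on some computed cases of the class; for further cases it may hold less often.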